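`C=C/[CH:1]=[CH:5]\[CH:6]=[CH:7]/[CH2:3]C(F)(F)F>>C=C[CH2:1]/[CH:5]=[CH:6]\[CH:7]=[CH:3]\C(F)(F)F`

`C=C/[CH:1]=[CH:5]\[CH:6]=[CH:7]/[CH2:3]c1ncco1>>C=C[CH2:1]/[CH:5]=[CH:6]\[CH:7]=[CH:3]\c1ncco1`

As drawn, from left to right, either reaction is a [1,5]-sigmatropic hydrogen shift.

The single change between the two structures is the group on C3: the trifluoromethyl member carries a carbon with three fluorine atoms there, and the oxazol-2-yl member carries a five-membered ring of three carbons, one nitrogen and one oxygen, joined to C3 through the ring carbon that stands between nitrogen and oxygen. Each reactant is an open carbon chain with three conjugated double bonds. A vinyl group stands on C1, C1 is double-bonded to C5, C5 is single-bonded to C6, C6 is double-bonded to C7, and C7 is single-bonded to C3, a methylene carbon that bears H3 and the varied group. In both members the H3-C3 bond breaks and the H3-C1 bond forms. C5-C1 drops to a single bond and C7-C6 drops to a single bond; C6-C5 rises to a double bond and C3-C7 rises to a double bond. The varied group sits directly on the carbon of the bond that breaks, with C7, C6 and C5 between it and C1. In each product C1 is a methylene carbon bearing the former H3 and the vinyl group, C6-C5 and C3-C7 are conjugated double bonds, and the varied group stands on the alkene carbon C3.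

Which barrier is the lower is said only for gaps over 1.0 kcal/mol; electronic energy and the level B3LYP-D3(BJ)/def2-SVP apply to every barrier here; one set of geometries, from the gas phase, serves both media; the two barriers have the same kind of zero: the reactant at its lowest located minimum.

For the trifluoromethyl member the barrier in the gas phase is 40.3 kcal/mol, for the oxazol-2-yl member it is 35.3 kcal/mol; the oxazol-2-yl member's is the lower by 5.0 kcal/mol.

The barriers in a conductor-like polarizable continuum model of toluene are 41.0 kcal/mol for the trifluoromethyl member and 35.7 kcal/mol for the oxazol-2-yl member; the gap is 5.3 kcal/mol, and the lower barrier is the oxazol-2-yl member's.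

With the change of medium the trifluoromethyl member's barrier moves by +0.7 kcal/mol and the oxazol-2-yl member's by +0.4 kcal/mol: the gap (the oxazol-2-yl member's barrier less the trifluoromethyl member's) goes from -5.0 kcal/mol to -5.3 kcal/mol and so moves by 0.3 kcal/mol.

Across 155 counted pairs of 114 reactions in this class, the sizes of the moves have these medians: 0.2 kcal/mol for a barrier, 0.1 kcal/mol for a gap; for eight of ten gaps the move is 0.3 kcal/mol or less; of the 61 pairs whose gap is called in the gas phase, the order in the conductor-like model of toluene is the same in 59, the reverse in none and too close to call in 2; this pair is among those counted.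

Should a further pair of this class come up, the gap in the gas phase stands for the gap in the conductor-like model of toluene, give or take 0.3 kcal/mol in eight cases of ten; the barriers themselves move at least twice as far: 0.2 kcal/mol in the median against 0.1 kcal/mol; none of these numbers says how accurate the continuum model is.

This pair's gap moves by 0.3 kcal/mol, within the allowance of 0.3 kcal/mol; the order of the two holds, with the oxazol-2-yl member the lower in the gas phase as in the conductor-like model of toluene.

How often such an estimate holds was counted on some computed cases of the class; for further cases it may hold less often.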